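What happens to the bonds in `CS(=O)(=O)[N:6]=[N+:1]=[N-:8].C/[CH:4]=[CH:7]\C=O>>CS(=O)(=O)[N:6]1[N:1]=[N:8][C@@H:4](C)[C@H:7]1C=O`, how far have they changed at the transition state, and how high is the barrier?

The ring of atoms in which the bonds change holds five atoms: N6, N1, N8, C4 and C7. As drawn, from left to right, this step is a 1,3-dipolar cycloaddition of an azide to an alkene. Partner A is `CS(=O)(=O)[N:6]=[N+:1]=[N-:8]`, which bears N1, N6 and N8, and partner B is `C/[CH:4]=[CH:7]\C=O`, which bears C4 and C7. Two new bonds have to form, N6-C7 and N8-C4, each joining an end of the nitrogen chain of partner A to a carbon of partner B. In the drawn product, C7-C4 drops to a single bond and N6-N1 drops to a single bond. On the reacting atoms, N6 carries the methylsulfonyl group, C4 a methyl group and C7 the carbonyl group.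

How long are the two new bonds at the saddle point? The optimised structure, with a single imaginary frequency of 418i cm-1, has N6-C7 at 2.17 Å and N8-C4 at 1.98 Å at the transition state. By bond order is meant the Wiberg bond order in the IAO basis, by charge the IAO charge, at B3LYP-D3(BJ)/def2-SVP. How far has each new bond come? N6-C7 has covered 34% of the way to its product bond order at the transition state, and N8-C4 has covered 47% of the way to its product bond order. And the bonds within the partners? This saddle point has N6-N1 with a bond order of 1.40, C7-C4 with a bond order of 1.40 and N1-N8 with a bond order of 2.06. Which partner gives up electrons on the way there? Partner B has given up 0.07 e of charge at the transition state, and partner A has taken up 0.07 e of charge at the transition state.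

Where does this point lie between reactants and product? This is a central transition state. On average the two forming bonds stand at 40% of their change in bond order at the transition state. How many stages does the path take? Along the path the bonds change in one stage.

Now the energies. What follows is electronic energy at ωB97X-D/def2-TZVP on geometries from B3LYP-D3(BJ)/def2-SVP in the gas phase, with each barrier counted from the separated molecules, wherever nothing else is named. How high is the climb? The calculation arrives at a barrier that comes to 22.6 kcal/mol in electronic energy above the separated molecules at ωB97X-D/def2-TZVP//B3LYP-D3(BJ)/def2-SVP in the gas phase. What does it cost to bend each partner into shape, and what comes back from their contact? The 28.2 kcal/mol of electronic energy to distort partner A, the 10.7 kcal/mol of electronic energy to distort partner B and the electronic interaction energy of -26.1 kcal/mol between them add up to the barrier of 12.8 kcal/mol in electronic energy above the separated molecules at B3LYP-D3(BJ)/def2-SVP in the gas phase. Where does the step end? It closes with a reaction energy that comes to -24.4 kcal/mol in electronic energy between the separate, relaxed molecules of the two sides at ωB97X-D/def2-TZVP//B3LYP-D3(BJ)/def2-SVP in the gas phase.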